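One bond has to be made and three have to be broken in `CCOC(=O)c1ccc([CH2:8][c:2]2[n:9][o:6][c:7](=O)[o:1]2)cc1>>CCOC(=O)c1ccc([CH2:8][N:9]=[C:2]=[O:1])cc1.O=[C:7]=[O:6]`: C8-N9 forms, and C8-C2, N9-O6 and C7-O1 break. The step drawn here, read from left to right, is a loss of carbon dioxide from a dioxazolone to an isocyanate (the Lossen type). The reactant `CCOC(=O)c1ccc([CH2:8][c:2]2[n:9][o:6][c:7](=O)[o:1]2)cc1` holds a five-membered ring of two carbons, two oxygens and one nitrogen, linked through a methylene group to a benzene ring that bears an ethyl ester group para to that link. C8 is the methylene carbon, attached to the benzene ring and, in the reactant, to the ring carbon C2. N9 is the ring nitrogen, bonded to the ring oxygen O6. C7 is the carbonyl carbon of the ring, bonded to O6 and O1 and carrying an exocyclic oxygen. O1 bridges C7 and C2. Two molecules stand on the product side. One of them, `CCOC(=O)c1ccc([CH2:8][N:9]=[C:2]=[O:1])cc1`, is the isocyanate, with the chain C8, N9, C2, O1 ending in a terminal oxygen, and C2-O1 rises to a double bond. The benzene ring and its ethyl ester group stand in this molecule, attached through C8. The other, `O=[C:7]=[O:6]`, is carbon dioxide, made up of C7, O6 and the exocyclic oxygen, and O6-C7 rises to a double bond. No atom carries a formal charge on either side. The class is one in which one molecule becomes two; everything here is at B3LYP-D3(BJ)/def2-SVP in the gas phase, the geometries and harmonic frequencies too; for both reaction energies the reactant side's energy is taken off the product side's: a difference between the separate, relaxed molecules of the two sides; 298.15 K, every species an ideal gas at 1 atm. This step's reaction energy is -38.6 kcal/mol in electronic energy and -53.0 kcal/mol in free energy: a correction of -14.4 kcal/mol. -13.2 kcal/mol is the entropy term by itself: splitting one molecule into two trades vibration for translation and rotation; beside the entropy term stands -1.2 kcal/mol of zero-point energy and thermal enthalpy. Taking every class together, over 8,144 computed steps in which one molecule becomes two, none larger than 24 non-hydrogen atoms, the median correction is -15.1 kcal/mol, four in five from -17.1 kcal/mol to -13.3 kcal/mol; so a step of no known class is estimated by its electronic reaction energy less 15.1 kcal/mol, with 2.0 kcal/mol as the margin. That margin comes from the steps counted, most of which lose a small molecule, and does not hold for every class: many steps that split a molecule take off about 18 kcal/mol. For the 256 steps counted in this class alone the correction has a median of -14.1 kcal/mol and spans -14.6 kcal/mol to -13.7 kcal/mol in four cases of five; this step's own correction lies inside that range. For a further step of the class: take 14.1 kcal/mol off its electronic reaction energy to obtain the one in free energy; margin 0.5 kcal/mol, as far as that range reaches from the median; both margins are on the correction between the two kinds of energy, neither on the level's own error. Here the rule by the count of molecules yields -53.7 kcal/mol and the calculation -53.0 kcal/mol: a gap of 0.7 kcal/mol, inside that rule's margin of 2.0 kcal/mol. With the class known, -38.6 kcal/mol less 14.1 kcal/mol comes to -52.7 kcal/mol, which leaves 0.3 kcal/mol to the computed -53.0 kcal/mol, inside the class's margin of 0.5 kcal/mol; here the class's rule comes nearer.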